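Question: for the fragmentation `[H]/N=[C:4](C)/[C:8](C)=[C:1](/O)[O:7]C>>[H]/N=[C:4](\C)[O:7]C.C[C:8]#[C:1]O`, how high is the barrier, how long are the changing bonds at the saddle point, and where does the transition state lie between the two sides?

The forecaster thought at once of a four-membered array made of C4, C8, C1 and O7. It reasoned that such a tight ring would be costly to reach. The forecaster argued that an exchange of this kind should lack good orbital continuity. It thought that the lone pair on O7 could ease the attack on the imine carbon C4. The hydroxy group on C1 was thought to support positive character there as the bond to O7 loosens, and the imine nitrogen was expected to take up charge. Even with these helps, the forecaster concluded that the barrier should be high. The forecaster judged that the products would lie well above the reactant in energy, and it inferred that the transition state should therefore look like the products and be late. The forecaster pictured O7 bridging C1 and C4 inside the small ring, so it expected the new bond to C4 to be substantially made. The carbon-carbon bond between C8 and C4 should, in the forecaster's view, be markedly stretched beyond a single bond.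

What the drawn structures themselves show is this. In the reactant `[H]/N=[C:4](C)/[C:8](C)=[C:1](/O)[O:7]C` the methoxy oxygen O7 is bonded to C1, and C8 is bonded to C4. In the products `[H]/N=[C:4](\C)[O:7]C` and `C[C:8]#[C:1]O` the methoxy group stands on the imine carbon. C4-O7 forms, C8-C4 breaks and C1-O7 breaks.

The saddle point and the energies are the RGD1 data set's: electronic energies at B3LYP-D3/TZVP in the gas phase, each side as the set optimised it, each molecule on its own. The set assigned the saddle point to this reaction with a trained classifier and reports no path followed from it at a DFT level. Bond orders (Wiberg, IAO basis) and IAO charges are ours, at B3LYP-D3(BJ)/def2-SVP on the set's geometries.

The geometry comes before the energies. The optimised saddle point has a C4-O7 distance of 1.57 Å at the transition state. On this forming bond: the forecast of 1.60 Å for C4-O7 is 0.03 Å longer than the calculated value and counts as a hit. The breaking carbon-carbon bond shows a C8-C4 distance of 1.72 Å. The forecast of 2.10 Å for C8-C4 is 0.38 Å longer than the calculated value. The third changing bond of the ring has a C1-O7 distance of 2.01 Å.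

The bond orders say how far each bond has changed. For the new bond, C4-O7 has made 64% of its change in bond order, and for the carbon-carbon bond, C8-C4 has made 39% of its change in bond order. For the bond from the methoxy oxygen to the alkyne carbon, C1-O7 has made 74% of its change in bond order. The bond order of C1-O7 at the transition state, 0.27, is smaller than that of C8-C4, 0.63. Between C1 and C8 the calculation finds a C1-C8 bond order of 2.03 at the transition state. As an overall measure, the three forming and breaking bonds have made 59% of their change in bond order on average, with a synchronicity of 0.83 at the transition state. As to the position of the saddle point, the blind forecast that the transition state would be late does not hold: the transition state is central.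

Now the energies. The fragmentation comes out with a 38.7 kcal/mol reaction energy. The back reaction has a 53.2 kcal/mol reverse barrier above the separate products. In the forward direction the saddle point stands at a barrier of 91.8 kcal/mol above the reactant. For this height, the blind forecast of 75.0 kcal/mol for the barrier lies 16.8 kcal/mol under the calculated value.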